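What can be read off the drawings before any number is asked for? The azide `C[Si](C)(C)[N:1]=[N+:5]=[N-:4]` carries a trimethylsilyl group on N1, while N4 at the other end bears nothing and N5 sits between them. The alkyne `Br[C:7]#[CH:9]` has bromine on C7 and a lone hydrogen on C9. Both partners are unsymmetrical, and a ring closing across N1 and N4 on one side and C7 and C9 on the other can be assembled in two ways.

Which bonds does each way need? On the path named substituted carbon at terminal nitrogen, N1-C9 forms and N4-C7 forms, giving `C[Si](C)(C)[n:1]1[cH:9][c:7](Br)[n:4][n:5]1`. On the path named substituted carbon at substituted nitrogen, N1-C7 forms and N4-C9 forms, giving `C[Si](C)(C)n1nncc1Br`. In the second product the silyl group and the bromine stand on neighbouring ring atoms; in the other product a ring carbon bearing hydrogen lies between the atoms that carry them. In each case the reacting atoms make a ring of five at the transition state.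

What would one say from the structures alone? The forecaster mistakenly reasoned that N1 would be the electron-poor end of the azide and N4 the electron-rich end, whereas in an azide the electron-rich end is the substituted nitrogen, here N1. It reasoned that bromine would feed lone-pair density into the triple bond, that this would enrich C9, and that C7 would be left poorer. The forecaster thought that the best pairing should therefore join C9 to N1 and C7 to N4. It reasoned that this pairing would also keep the silyl group and the bromine apart as the ring closes. The forecaster expected that the substituted carbon at terminal nitrogen path would have the lower barrier.

A barrier means nothing until its convention is fixed: the level is ωB97M-V/def2-TZVP//B3LYP-D3(BJ)/def2-SVP in the gas phase and the energies are given in electronic energy, unless something else is named; a barrier is counted from the separated molecules. On the barriers, the blind forecast that the substituted carbon at terminal nitrogen path would have the lower barrier does not hold: the barrier in electronic energy above the separated molecules at ωB97M-V/def2-TZVP//B3LYP-D3(BJ)/def2-SVP in the gas phase on the substituted carbon at terminal nitrogen path, 22.4 kcal/mol, and that on the substituted carbon at substituted nitrogen path, 21.7 kcal/mol, are about the same.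

How wide is the gap, stated on its own? In the calculation the barrier in electronic energy above the separated molecules at ωB97M-V/def2-TZVP//B3LYP-D3(BJ)/def2-SVP in the gas phase of the substituted carbon at substituted nitrogen path and that of the substituted carbon at terminal nitrogen path lie 0.7 kcal/mol apart, which counts as about the same.

Does the product side separate the two? There the reaction energy in electronic energy between the separate, relaxed molecules of the two sides at ωB97M-V/def2-TZVP//B3LYP-D3(BJ)/def2-SVP in the gas phase on the substituted carbon at terminal nitrogen path, -71.7 kcal/mol, and that on the substituted carbon at substituted nitrogen path, -70.8 kcal/mol, are about the same.

Next, what do the saddle points look like? One convention must be known beforehand: the charges are IAO charges and the bond orders are of Wiberg's kind, in the IAO basis, at B3LYP-D3(BJ)/def2-SVP. As for position along the way, the transition state is early in both paths. Do the two new bonds of each path keep pace? N1-C9 and N4-C7 are about equally far along at the transition state of the substituted carbon at terminal nitrogen path. N1-C7 and N4-C9 are about equally far along at the transition state of the substituted carbon at substituted nitrogen path. Set side by side, the two paths are about the same in the mean share of their change in bond order that the two forming bonds have made, the charge on N1, the charge on N4 and the synchronicity, all at the transition state.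

Where, then, do the alkyne carbons stand? One saddle point has C7 with a charge of -0.19 e at the transition state of the substituted carbon at terminal nitrogen path and C9 with a charge of -0.19 e. The other has C7 with a charge of -0.16 e at the transition state of the substituted carbon at substituted nitrogen path and C9 with a charge of -0.23 e.

What does the level of the geometries itself say about the barriers? There the barrier in electronic energy above the separated molecules at B3LYP-D3(BJ)/def2-SVP in the gas phase on the substituted carbon at substituted nitrogen path, 15.6 kcal/mol, is lower than that on the substituted carbon at terminal nitrogen path, 17.4 kcal/mol.

Which path, finally, can be named? At the convention fixed above, the substituted carbon at substituted nitrogen path and the substituted carbon at terminal nitrogen path lie too close to name a winner.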